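In `O=c1o[cH:4][cH:3][cH:7][cH:2]1.c1csc([CH:5]=[CH2:6])c1>>O=C1O[C@@H:4]2[CH:3]=[CH:7][C@H:2]1[CH2:6][C@@H:5]2c1cccs1`, the two reacting atoms of the pyrone sit at the two ends of its ring ester group, and one reacting atom of the alkene carries a thiophene ring. As drawn, from left to right, this step is a Diels-Alder reaction of a 2-pyrone with an alkene. The pyrone `O=c1[cH:2][cH:7][cH:3][cH:4]o1` is a ring that contains an ester group. Its carbon C2 is bonded to the carbonyl carbon, its carbon C4 is bonded to the ring oxygen, and C3 and C7 lie between these two; C2 and C4 each carry one hydrogen. In the alkene `[CH2:6]=[CH:5]c1cccs1`, C5 carries the thiophene ring, bonded through the ring carbon next to sulfur, along with one hydrogen, and C6 is a methylene end. The product side holds one molecule, the bicyclic lactone `O=C1O[C@@H:4]2[CH:3]=[CH:7][C@H:2]1[CH2:6][C@@H:5]2c1cccs1`. Two bonds form: C2-C6 joins the methylene end to the carbon beside the carbonyl group, and C4-C5 joins the thiophene-bearing carbon to the carbon beside the ring oxygen. No bond breaks as drawn. C3-C4 and C2-C7 each drop to a single bond, C6-C5 drops to a single bond, and C7-C3 rises to a double bond. C2 and C4 are the bridgeheads of the product, and C5 and C6 form a new bridge between them. C2, C4 and C5 are drawn as stereocentres. Throughout this class two molecules become one; a reaction energy here is the product side's energy less the reactant side's, taken between the separate, relaxed molecules of the two sides; a single level serves throughout, B3LYP-D3(BJ)/def2-SVP in the gas phase, for geometries and harmonic frequencies too. The electronic reaction energy of this step, -22.1 kcal/mol, becomes -17.5 kcal/mol with zero-point energy: the correction amounts to +4.6 kcal/mol. The correction is a change in zero-point energy, the energy that every vibration keeps even at absolute zero: two molecules end as one, so free motion has turned into further vibrations, and the product side holds more zero-point energy. Over 22,029 computed steps of every class in which two molecules become one (up to 28 non-hydrogen atoms), +4.5 kcal/mol is the median correction, and from +3.4 kcal/mol to +5.6 kcal/mol lie four in five; for a similar step of a class not counted here: add 4.5 kcal/mol to its electronic reaction energy; margin 1.1 kcal/mol. That count is mostly of cycloadditions, though, and a whole class of any kind can lie outside its margin. In this class by itself 317 steps are counted: a median correction of +4.5 kcal/mol, with four in five from +4.1 kcal/mol to +4.9 kcal/mol; this step's own correction lies inside that range. With the class known, add 4.5 kcal/mol to a further step's electronic reaction energy to get the one with zero-point energy, with a margin of 0.4 kcal/mol, as far as that range reaches from the median; both margins are on the correction between the two kinds of energy, neither on the level's own error. On this step, by the count of molecules alone, -22.1 kcal/mol plus 4.5 kcal/mol gives -17.6 kcal/mol, 0.1 kcal/mol from the computed -17.5 kcal/mol: inside the count's margin of 1.1 kcal/mol. With the class's median instead, -22.1 kcal/mol plus 4.5 kcal/mol makes -17.6 kcal/mol, 0.1 kcal/mol away from the computed -17.5 kcal/mol, inside the class's margin of 0.4 kcal/mol; the two estimates are equally close.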